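On seeing `CCC[CH2:7][OH:9].CC(C)(Br)[CH:4]=[O:6]>>CCC[CH:7]=[O:9].CC(C)(Br)[CH2:4][OH:6]`, the forecaster pictured a pair of hydrogens being shuttled around a ring.

As drawn, from left to right, this step is an uncatalysed transfer of two hydrogens from an alcohol to a carbonyl group.

Partner A is `CCC[CH2:7][OH:9]`, which bears H7, H9, C7 and O9, and partner B is `CC(C)(Br)[CH:4]=[O:6]`, which bears C4 and O6.

Read the drawing from left to right. C7 carries the propyl chain, H7 and O9, and O9 carries H9. C4 is the carbon of the carbonyl group, joined to O6 by a double bond, and its neighbour is a carbon with bromine and two methyl groups. Both hydrogens leave partner A and both land on partner B. The drawing asks for four changes at hydrogen: H7-C7 breaks, O9-H9 breaks, H7-C4 forms and H9-O6 forms. Behind them, C7-O9 rises to a double bond and C4-O6 drops to a single bond.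

The forecaster judged a neutral, metal-free shuttle of hydrogens to be costly. It reasoned that H7-C7 would have to stretch a long way before H7-C4 had much strength. It thought that the two oxygens would be too weak as base and acid to ease the move of the proton. The forecaster expected a mild release of energy over the step, and it concluded that the transition state should lie near the middle of the path. The hydride H7 should then stand about midway in its transfer, with H7-C7 clearly stretched. H9 should likewise sit close to midway between O9 and O6. The forecaster guessed a length for H7-C7 and a length for H9-O6, and it guessed a barrier for the whole shuttle.

Now to the saddle point itself, which has a single imaginary frequency of 1416i cm-1. Within that motion, of the stretching of the four forming and breaking bonds in the imaginary mode, H9-O6 makes up 33%. Along the path the bonds change in one stage. Along the path H7-C7 and O9-H9 change together.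

Take the carbon that gives up its hydrogen. Partner A begins with an H7-C7 distance of 1.11 Å at the reactant end of the path, and the saddle point has an H7-C7 distance of 1.36 Å at the transition state. The forecast of 1.40 Å for H7-C7 came out 0.04 Å too long, which counts as a hit. The receiving carbon shows an H7-C4 distance of 1.31 Å, on the road to an H7-C4 distance of 1.11 Å at the product end of the path.

The proton is the other traveller. O9 starts out holding it with an O9-H9 distance of 0.97 Å at the reactant end of the path, and the saddle point has an O9-H9 distance of 1.15 Å at the transition state. On the side of O6, the product has an H9-O6 distance of 0.98 Å at the product end of the path, and the optimised saddle point carries an H9-O6 distance of 1.25 Å at the transition state. The forecast of 1.20 Å for H9-O6 came out 0.05 Å too short, which counts as a hit.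

Lengths tell where the atoms sit, and bond orders tell how much of each bond is there. The bond orders are of Wiberg's kind, in the IAO basis and the charges are IAO charges, at B3LYP-D3(BJ)/def2-SVP. Around H7, the saddle point has a bond order of 0.43 for H7-C7 at the transition state and a bond order of 0.49 for H7-C4. Around H9, it has a bond order of 0.49 for O9-H9 and a bond order of 0.38 for H9-O6. The carbon-oxygen bonds of the two partners carry a bond order of 1.30 for C7-O9 and a bond order of 1.31 for C4-O6.

How far along does that put each bond? H7-C7 has made 54% of its change in bond order, and H7-C4 has made 52% of its change in bond order. At the transition state, H7-C7 and H7-C4 are about equally far along. For the proton, O9-H9 has made 45% of its change in bond order at the transition state, and H9-O6 has made 45% of its change in bond order. H9-O6 and O9-H9 are about equally far along at the transition state. On average the four forming and breaking bonds stand at 49% of their change in bond order at the transition state, with a synchronicity of 0.94 at the transition state. The blind forecast that the transition state would be central holds: the saddle point is central.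

Charge crosses between the molecules as well. Partner A has given up 0.26 e of charge at the transition state, and partner B has taken up 0.26 e of charge at the transition state.

Energies come next, and here the level is ωB97M-V/def2-TZVP//B3LYP-D3(BJ)/def2-SVP in the gas phase, energies are told in electronic energy and a barrier is measured from the separated molecules, save where something else is named. Reshaping the two molecules for this meeting costs energy, and their contact returns energy. The electronic distortion energy of partner B at B3LYP-D3(BJ)/def2-SVP in the gas phase, 17.1 kcal/mol, is smaller than that of partner A, 42.8 kcal/mol. The 42.8 kcal/mol of electronic energy to distort partner A, the 17.1 kcal/mol of electronic energy to distort partner B and the electronic interaction energy of -43.2 kcal/mol between them add up to the barrier of 16.7 kcal/mol in electronic energy above the separated molecules at B3LYP-D3(BJ)/def2-SVP in the gas phase.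

Over the whole step, from the molecules on the left of the drawing to those on the right, the calculation has a reaction energy of -4.5 kcal/mol in electronic energy between the separate, relaxed molecules of the two sides at ωB97M-V/def2-TZVP//B3LYP-D3(BJ)/def2-SVP in the gas phase. For the shuttle itself, it arrives at a barrier that comes to 24.5 kcal/mol in electronic energy above the separated molecules at ωB97M-V/def2-TZVP//B3LYP-D3(BJ)/def2-SVP in the gas phase. The blind forecast of 38.0 kcal/mol for the barrier in electronic energy above the separated molecules at ωB97M-V/def2-TZVP//B3LYP-D3(BJ)/def2-SVP in the gas phase came out 13.5 kcal/mol too high.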